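The reactant is `C=C(OC)OCC(=C)C1CC1`, with labels `CO[C:2](=[CH2:6])[O:7][CH2:1][C:4](C1CC1)=[CH2:8]`. C2 carries a methoxy group, the methylene C6 and the oxygen O7. O7 is tied to the methylene C1, and C1 to C4, which bears a cyclopropyl ring and the methylene C8.

Which bonds must change to reach `CO[C:2]([CH2:6][CH2:8][C:4](C1CC1)=[CH2:1])=[O:7]`? C6-C8 forms and O7-C1 breaks. In the drawing C2-O7 rises to a double bond and so does C1-C4, while C6-C2 drops to a single bond and so does C4-C8. At the transition state the reacting atoms form a ring of six atoms, in a boat shape.

How high is the saddle point, and does the answer depend on what kind of energy is quoted and on where the count begins? A convention comes in here: the level is ωB97M-V/def2-TZVP//B3LYP-D3(BJ)/def2-SVP in the gas phase and the energies are given in electronic energy, unless something else is named; a barrier is counted from the reactant at its lowest located minimum.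

Under that convention the calculation finds a 28.0 kcal/mol barrier in electronic energy above the reactant at its lowest located minimum at ωB97M-V/def2-TZVP//B3LYP-D3(BJ)/def2-SVP in the gas phase.

What does the motion of the nuclei add? Zero-point energy is the vibrational energy that a molecule keeps even in its lowest vibrational state. With this term the climb comes out as a 26.5 kcal/mol barrier in electronic energy with zero-point energy above the reactant at its lowest located minimum at ωB97M-V/def2-TZVP//B3LYP-D3(BJ)/def2-SVP in the gas phase.

What about thermal terms? Computed frequencies say that going from electronic energy to enthalpy at B3LYP-D3(BJ)/def2-SVP in the gas phase lowers the barrier, counted from the reactant at its lowest located minimum, by 1.8 kcal/mol.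

And the free energy? In the harmonic treatment going from electronic energy to free energy (harmonic, 1 atm) at B3LYP-D3(BJ)/def2-SVP in the gas phase moves the barrier, counted from the reactant at its lowest located minimum, by 0.3 kcal/mol, which counts as about the same.

Does the handling of the low modes matter? Here going from electronic energy to free energy (low modes after Grimme, 1 atm) at B3LYP-D3(BJ)/def2-SVP in the gas phase lowers the barrier, counted from the reactant at its lowest located minimum, by 1.1 kcal/mol.

From where else can the count start? The path itself ends on the reactant side in a minimum of its own, and from there the optimised structures give a 27.3 kcal/mol barrier in electronic energy above the minimum at the reactant end of the path at ωB97M-V/def2-TZVP//B3LYP-D3(BJ)/def2-SVP in the gas phase.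

What does the other standard state give for this step of one molecule? The result is a 27.7 kcal/mol barrier in free energy (harmonic, 1 M) above the reactant at its lowest located minimum at ωB97M-V/def2-TZVP//B3LYP-D3(BJ)/def2-SVP in the gas phase.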